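Question: for the step `C=[C:3]([C:4](=O)O)/[CH:2]=[C:7](/N)O>>C=[C:3]=[CH:2][C@@:7](N)(O)[C:4](=O)O`, what would a reader of the bare structures forecast for the barrier, for the two changing carbon-carbon distances and for the position of the transition state, and what does the calculation give?

The forecaster could see the reactant `C=[C:3](/[CH:2]=[C:7](/N)O)[C:4](=O)O`, the product `C=[C:3]=[CH:2][C@@:7](N)(O)[C:4](=O)O`, the list of bonds that change, and the level and medium of the calculation. It could see no energy, no distance and no bond order. What anyone reads off the drawings is this. In the reactant the carboxyl carbon C4 is bonded to C3, C3 is singly bonded to C2, and C2 is doubly bonded to C7, which bears the amino and the hydroxyl group. In the product C4 stands on C7. So C4-C7 forms and C4-C3 breaks. C3-C2 rises to a double bond, and C7-C2 drops to a single bond. The reacting atoms C4, C3, C2 and C7 make a ring of four atoms at the transition state.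

The forecaster reasoned that a shift of a carbon group over three carbons should be an uncomfortable process in one act. It thought that the old bond would be given up with scant compensation until the new bond had grown. The forecaster argued that the amino and hydroxyl groups could support positive character on C7, and that the carboxyl group could tolerate negative character on its carbon. It expected this push and pull to bring the barrier below that of a plain hydrocarbon shift. The forecaster judged the product to be the less stable side, because it thought an allene would replace a conjugated acid. From this it expected a late transition state, with the breaking bond stretched and the forming bond the shorter of the two.

Now the calculation, geometry before energy. The saddle point shows C4-C7 at 1.73 Å and C4-C3 at 1.75 Å at the transition state. On what the next quantities mean: charges are IAO charges and bond orders are Wiberg bond orders in the IAO basis, at B3LYP-D3(BJ)/def2-SVP on the data set's geometries. The calculation gives a bond order of 0.61 for C4-C7 at the transition state and a bond order of 0.58 for C4-C3. On the share of change in each: C4-C7 has made 68% of its change in bond order, and C4-C3 has made 40% of its change in bond order. For the pair as a whole, on average the two forming and breaking bonds stand at 54% of their change in bond order. The migrating carbon and its two partners carry, by the calculation, 0.47 e on C4, -0.05 e on C3 and 0.28 e on C7.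

The energies need a convention: unless something else is named, an energy here is an electronic energy at B3LYP-D3/TZVP in the gas phase, and a barrier is counted from the reactant as the data set optimised it on its own. The saddle point and the energies, at B3LYP-D3/TZVP, come from the RGD1 data set, which assigned the saddle point to this reaction with a trained classifier and reports no path followed from it at a DFT level; ours, on the data set's geometries, are the bond orders and charges, at B3LYP-D3(BJ)/def2-SVP. The calculation gives a barrier of 98.0 kcal/mol in electronic energy at B3LYP-D3/TZVP in the gas phase (above the reactant as the data set optimised it on its own). Between the two sides it gives a reaction energy in electronic energy at B3LYP-D3/TZVP in the gas phase (between the molecules of the two sides, each as the data set optimised it on its own) that comes to 24.4 kcal/mol. For the back reaction it gives a reverse barrier of 73.7 kcal/mol in electronic energy at B3LYP-D3/TZVP in the gas phase (above the product as the data set optimised it on its own).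

The verdicts follow item by item. On the barrier: the blind forecast of 46.0 kcal/mol for the barrier in electronic energy at B3LYP-D3/TZVP in the gas phase (above the reactant as the data set optimised it on its own) lies 52.0 kcal/mol under the calculated value. On the forming bond: the blind forecast of 2.05 Å for C4-C7 at the transition state is 0.32 Å longer than the calculated value. On the breaking bond: the forecast of 2.15 Å for C4-C3 is 0.40 Å longer than the calculated value. On the position of the transition state: the blind forecast that the transition state would be late does not hold: the saddle point is central.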